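Exam question: for the step `COC(=O)[C:2](/[CH:1]=[CH:7]/C(=O)N(C)C)=[N+:5]=[N-:3]>>COC(=O)[C:2]1=[CH:1][C@H:7](C(=O)N(C)C)[N:3]=[N:5]1`, how high is the barrier, and where along the path does the transition state lie?

Answer: one bond has to be made, and as drawn none has to be broken outright. C7-N3 forms and is the new ring bond. The remaining changes are changes of order. C1-C2 rises to a double bond, and C7-C1 and C2-N5 each drop to a single bond. N5-N3 is drawn as a double bond on both sides.

The step drawn here, read from left to right, is a 1,5-electrocyclisation of a vinyldiazo compound to a 3H-pyrazole.

The structures say which atoms take part. In the reactant, N3, N5, C2, C1 and C7 are linked in that order, with N3 and C7 at the two ends, so joining these two closes a ring. N3 is the terminal nitrogen and carries the formal negative charge. N5 carries the formal positive charge and is bonded to C2. C2 also bears the ester group, C1 bears one hydrogen, and C7 bears one hydrogen and the dimethylamide group. Both substituents stay where they are in the step. The drawn product holds a five-membered ring with two nitrogen atoms side by side and no formal charges.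

Three things are open. How high does the energy stand at the transition state? Where on the path does that point lie? In how many stages do the bonds change?

Two conventions apply from here on. Unless something else is named, an energy here is an electronic energy at B3LYP-D3(BJ)/def2-SVP in the gas phase, and a barrier is counted from the minimum at the reactant end of the path. Likewise, by bond order is meant the Wiberg bond order in the IAO basis, by charge the IAO charge.

The place to look at on the path is the gap between C7 and N3, where the new bond has to appear. At 45% of the stretch of the path in which the bonds change the electronic energy at B3LYP-D3(BJ)/def2-SVP in the gas phase is 26.9 kcal/mol above the minimum at the reactant end of the path, with C7-N3 at 2.16 Å (bond order 0.44). This is the saddle point of the path, and its position answers the second question. The transition state comes at 45% of the stretch of the path in which the bonds change, and judged by how far the bond changes have come, the transition state is central.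

In the calculation the climb comes out as a barrier of 26.9 kcal/mol in electronic energy above the minimum at the reactant end of the path at B3LYP-D3(BJ)/def2-SVP in the gas phase. Beside it stands a barrier of 27.3 kcal/mol in electronic energy above the minimum at the reactant end of the path at ωB97M-V/def2-TZVP//B3LYP-D3(BJ)/def2-SVP in the gas phase.

What about the stages? Along the path the bonds change in one stage. And where does the new bond stand in its own change? C7-N3 reaches half of its change at 51% of the stretch of the path in which the bonds change.

Past the saddle point, the atoms to look at are again C7 and N3.

At 74% of the stretch of the path in which the bonds change the electronic energy at B3LYP-D3(BJ)/def2-SVP in the gas phase is 21.5 kcal/mol above the minimum at the reactant end of the path, with C7-N3 at 1.84 Å (bond order 0.76). The point at 74% of that stretch is not the path's end: its energy stands 16.5 kcal/mol above the minimum at the product end of the path. The calculation gives a reaction energy of 5.0 kcal/mol in electronic energy between the minima at the two ends of the path at B3LYP-D3(BJ)/def2-SVP in the gas phase. On the same geometries the more reliable ωB97M-V/def2-TZVP gives this step a reaction energy of -2.9 kcal/mol. Whether the step is uphill or downhill therefore depends on the level.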